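How well can the barrier and the two new bonds of this step be judged from the drawing alone?

Let us take it slowly, beginning with what the forecaster had in front of it. It could see the structures, the bonds that change, the level and the medium, and it saw no number of the calculation. The reaction as drawn is `C1C[C@H]([C@@H]([C@H]1O)OC(=O)/[CH:3]=[CH:7]/c1cc(c(cc1)O)O)O.[CH:8]1[CH:9]=[CH:6]C[CH:1]=1>>[C@@H:1]12[CH:8]=[CH:9][C@@H:6]([C@@H:3](C(=O)O[C@H]3[C@H](O)CC[C@@H]3O)[C@@H:7]1c1ccc(O)c(O)c1)C2`. The reaction is a Diels-Alder reaction.

Read the drawing with me. In the substrate, C3 and C7 are the two alkene carbons. C3 carries the ester group and C7 carries the dihydroxyphenyl ring. The cyclopentadiene is a five-membered ring with its double bonds at C1-C8 and C9-C6. Two bonds form, C7-C1 and C3-C6. C3-C7, C1-C8 and C9-C6 each drop to a single bond, and C8-C9 rises to a double bond.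

Now the forecaster's thinking on the barrier. The forecaster judged that a diene kept in the reactive shape would favour a low barrier. It also reasoned that the ester group would lower the acceptor orbitals of the alkene. The forecaster argued that the electron-rich aryl ring would weaken the electrophilic character of the alkene. It expected conjugation through the alkene to be partly given up as C3 and C7 pyramidalised. These effects were expected to raise the barrier. The forecaster thought that dispersion attraction between the two molecules in the gas phase would offset part of that increase.

On the two new bonds, the forecaster reasoned that the ester group alone would favour early bonding at C7. It expected the aryl ring to oppose that preference by donating electrons into C7. It also thought the ring could stabilise electron deficiency or radical character at C7 if C3 bonded first. The forecaster concluded that the usual asynchronicity would be cancelled and slightly reversed, with C3-C6 shorter and C7-C1 longer.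

Now we can turn to the calculation. The origin of the energies and coordinates is OrbMol v2, which is a neural network potential. The potential aims to copy ωB97M-V with def2-TZVPD. A small network taught on related steps at the potential's target DFT level corrected geometries and energies alike. The scale is gas-phase electronic energy, from the separated molecules.

The reactants face a barrier that comes to 12.8 kcal/mol. The blind forecast of 16.0 kcal/mol for the barrier was 3.2 kcal/mol too high. The step comes with a -25.4 kcal/mol reaction energy, between the separate, relaxed molecules of the two sides. A single starting conformer lies behind the barrier.

Next, the look of the saddle point. Charges and Wiberg bond orders come from GFN2-xTB. The two new bonds appear there with C7-C1 with a bond order of 0.36 in the transition state and C3-C6 with a bond order of 0.30. The ring of the cyclopentadiene has C1-C8 with a bond order of 1.44, C8-C9 with a bond order of 1.42 and C9-C6 with a bond order of 1.45. The substrate contributes C3-C7 with a bond order of 1.40.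

Let us finish with the lengths of the new bonds, beginning with a C7-C1 separation of 1.57 Å at the end of the path and C7-C1 measuring 2.14 Å at the saddle point. The forecast of 2.29 Å for C7-C1 lay 0.15 Å too long. The other new bond comes in at C3-C6 measuring 1.55 Å at the end of the path. C3-C6 at the transition state, 2.23 Å, is longer than C7-C1, 2.14 Å. The forecaster's guess that C3-C6 would be the shorter of the two did not hold. The blind guess of 2.19 Å for C3-C6 at the saddle point lay 0.04 Å too short. The carbonyl group on the alkene lies under the diene (endo), and the other approach is not told here.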